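I start with what the forecaster could see. It had the two drawn structures, the list of bonds that change, the level and the medium. It had no energy, no length, no bond order. I put myself in the same seat and read the structures.

The reactant is `N/[CH:2]=[C:6](/O)C[C:5](=O)[NH2:3]`. An alkene joins C2 and C6. C2 carries an amino group. C6 carries a hydroxyl group and a methylene group. That methylene leads on to C5, the carbonyl carbon of a primary amide, and C5 holds N3. The product is `N[CH:2]([C@:6]1(O)C[C:5]1=O)[NH2:3]`. Now I go through the changes. C5-C6 forms. C5 and C6 are already bridged by the methylene carbon, so a ring of three carbons closes, with the carbonyl group still on C5. C5-N3 breaks. N3-C2 forms. The amide nitrogen leaves the acyl carbon and ends on C2, which then holds two amino groups. C6-C2 drops to a single bond. The four reacting atoms, C5, C6, C2 and N3, make up a ring of four atoms at the transition state.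

Next, the reasoning of the forecaster. The forecaster reasoned that an amide nitrogen would be a poor leaving group from an acyl carbon. It reasoned that three bonds would have to change at once. The forecaster judged the small-ring ketone with its doubly aminated carbon to be less stable than the open conjugated reactant, so it expected an uphill path. From that it expected a transition state that should look like the product, a late one. It expected a barrier beyond what a thermal step would tolerate. On geometry, the forecaster thought that the two ring carbons would have to come close before their bond counted as made, so it expected C5-C6 to be still long at the saddle point. The forecaster argued that N3 should have largely detached from C5 by then, so that C5 could accept its new carbon partner and N3 could reach C2. It expected C5-N3 to be stretched accordingly.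

Now the calculation. I take geometry before energy. The saddle point found shows 1.64 Å for C5-C6 and 2.00 Å for N3-C2 and 1.53 Å for C5-N3 at the transition state. For reference, the calculation gives C5-N3 measuring 1.37 Å at the reactant end of the path. The ring bond ends up with C5-C6 measuring 1.48 Å at the product end of the path. The saddle point carries a single imaginary frequency of 507i cm-1. I ask which bond moves in that mode: of the stretching of the three forming and breaking bonds in the imaginary mode, N3-C2 makes up 77%.

How far has each bond come? One convention is needed: bond orders are Wiberg bond orders in the IAO basis and charges are IAO charges, at B3LYP-D3(BJ)/def2-SVP. For the ring bond, C5-C6 stands at 70% of its change in bond order at the transition state. For the new nitrogen bond, N3-C2 stands at 42% of its change in bond order. For the amide bond, C5-N3 stands at 33% of its change in bond order. On the pair at C5, at the transition state, C5-N3 is less advanced than C5-C6. Over the whole set, on average the three forming and breaking bonds stand at 48% of their change in bond order at the transition state. As for the form of the path, the path runs in one stage.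

Now I need energies. The convention: the level is ωB97M-V/def2-TZVP//B3LYP-D3(BJ)/def2-SVP in the gas phase and the energies are given in electronic energy, unless something else is named; a barrier is counted from the minimum at the reactant end of the path. The calculation gives a reaction energy of 41.3 kcal/mol in electronic energy between the minima at the two ends of the path at ωB97M-V/def2-TZVP//B3LYP-D3(BJ)/def2-SVP in the gas phase. For the climb it gives a barrier of 81.1 kcal/mol in electronic energy above the minimum at the reactant end of the path at ωB97M-V/def2-TZVP//B3LYP-D3(BJ)/def2-SVP in the gas phase.

Then the verdicts, one item at a time. On the ring bond: the blind forecast of 1.95 Å for C5-C6 at the transition state came out 0.31 Å too long. On the amide bond: the forecast of 2.05 Å for C5-N3 came out 0.52 Å too long. On where the saddle point lies: the blind forecast that the transition state would be late does not hold: the saddle point is central. On the height: the blind forecast of 52.0 kcal/mol for the barrier in electronic energy above the minimum at the reactant end of the path at ωB97M-V/def2-TZVP//B3LYP-D3(BJ)/def2-SVP in the gas phase came out 29.1 kcal/mol too low.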